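Take the labels in `C[C:1]#[N+:5][O-:9].FC(F)(F)Oc1ccc([C:2]#[N:8])cc1>>C[c:1]1[n:5][o:9][c:2](-c2ccc(OC(F)(F)F)cc2)[n:8]1` and you have the bonds to make, C1-N8 and O9-C2, with no bond broken outright. The step drawn here, read from left to right, is a 1,3-dipolar cycloaddition of a nitrile oxide to a nitrile.

What are you looking at on the left? Two molecules. One is acetonitrile oxide: a methyl group sits on C1, C1 shares a triple bond with N5, and N5 is bonded to O9. N5 carries the formal plus charge and O9 the formal minus charge. The other is a benzene ring with two groups para to each other. You will find the cyano group there, with C2 triple-bonded to N8, and a trifluoromethoxy group, joined to the ring through its oxygen.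

And on the right? A single molecule, an oxadiazole, whose five-membered ring holds C1, N5, O9, C2 and N8 and is drawn with no formal charges. Now follow the two new bonds. The new bond C1-N8 joins the carbon of the nitrile oxide to the nitrogen of the cyano group, and the new bond O9-C2 joins the oxygen of the nitrile oxide to the cyano carbon. What happens to the triple bonds? Each of them, C1-N5 and N8-C2, is lost, and each pair of atoms stands bonded within the ring. What sits on the ring atoms that reacted? C1 carries the methyl group, and C2 carries the benzene ring with its trifluoromethoxy group, while N5, N8 and O9 carry no substituent.

The energies are electronic, in the gas phase; the geometries come from B3LYP-D3(BJ)/def2-SVP and stay the same at both levels; each reaction energy is taken between the separate, relaxed molecules of the two sides. This step's reaction energy is -57.8 kcal/mol at M06-2X/def2-TZVP and -61.7 kcal/mol at ωB97M-V/def2-TZVP: a shift of -3.9 kcal/mol. Within the class, over 66 counted steps, the median shift is -3.9 kcal/mol and eight of ten fall between -4.5 kcal/mol and -2.7 kcal/mol; among those counted, this step lies inside that span. Given a further step of the class, its reaction energy at M06-2X/def2-TZVP less 3.9 kcal/mol stands for the one at ωB97M-V/def2-TZVP; 1.2 kcal/mol is the margin, that span's farthest reach from its median; the margin tells how well the one level can stand in for the other in this class, not how accurate either is. On this step -57.8 kcal/mol less 3.9 kcal/mol gives -61.7 kcal/mol, which is the value computed at ωB97M-V/def2-TZVP to the tenth.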